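`Br[C:7]([CH:1]=[CH2:6])=[CH2:2].C[CH:8]=[O:4]`

Two reactions are compared here, and they share one diene, `[CH2:6]=[CH:1][C:7](=[CH2:2])Br`. It carries a bromine atom on C7, and its end carbons C6 and C2 meet the carbon-oxygen double bond of an aldehyde. The aldehyde carbon C8 bears a methyl group in `C[CH:8]=[O:4]` and a cyclopropyl group in `[O:4]=[CH:8]C1CC1`; nothing else differs. The varied group therefore stands on an atom that gains a bond. C6-C8 forms at that carbon, and C2-O4 forms at the oxygen bonded to it. C1-C7 rises to a double bond, C6-C1 drops to a single bond, C7-C2 drops to a single bond and C8-O4 drops to a single bond. The products are the six-membered rings `C[C@H]1CC=C(Br)CO1` and `BrC1=CC[C@H](C2CC2)OC1`.

The forecaster reasoned that the aldehyde would act as the electron-poor partner and that density pushed into its carbonyl would make it a more reluctant one. The forecaster argued that a cyclopropyl group would push in more density than a methyl group, since its bent ring bonds would conjugate with the carbonyl much as a vinyl group would. The forecaster expected that this conjugation would stabilise the aldehyde in its planar ground state and that the benefit would be lost as C8 pyramidalised in the transition state. The forecaster judged that attractive contact between the ring and the diene would offset part of that loss. The forecaster expected the methyl member to have the lower barrier and estimated the gap between the two.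

Barriers are counted from the separated molecules; unless something else is named they are given in electronic energy, in the gas phase, at ωB97M-V/def2-TZVP//B3LYP-D3(BJ)/def2-SVP. On the order of the two members, the blind forecast that the methyl member would have the lower barrier holds: the barrier in electronic energy above the separated molecules at ωB97M-V/def2-TZVP//B3LYP-D3(BJ)/def2-SVP in the gas phase for the cyclopropyl member, 29.3 kcal/mol, is higher than that for the methyl member, 27.5 kcal/mol. In the calculation, the barrier in electronic energy above the separated molecules at ωB97M-V/def2-TZVP//B3LYP-D3(BJ)/def2-SVP in the gas phase of the methyl member lies 1.8 kcal/mol below that of the cyclopropyl member. As for the size of that gap, the blind forecast of 1.2 kcal/mol for the gap by which the methyl member would lie below the other, both barriers taken in electronic energy above the separated molecules at ωB97M-V/def2-TZVP//B3LYP-D3(BJ)/def2-SVP in the gas phase, came out 0.6 kcal/mol too small, which counts as a hit.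

In both members the transition state is endo, and the reacting atoms form a ring of six atoms. By bond order is meant the Wiberg bond order in the IAO basis, at B3LYP-D3(BJ)/def2-SVP. How far has C6-C8 come at the varied carbon, how far has C2-O4 come at its oxygen, and how evenly do the two change? The two members are about the same in the mean share of their change in bond order that the two forming bonds have made, the share of its change in bond order that C6-C8 has made, the share of its change in bond order that C2-O4 has made and the synchronicity, all at the transition state. Along the reaction path, the transition state is central in both members. At the end of the step, the reaction energy in electronic energy between the separate, relaxed molecules of the two sides at ωB97M-V/def2-TZVP//B3LYP-D3(BJ)/def2-SVP in the gas phase for the cyclopropyl member, -25.5 kcal/mol, is higher than that for the methyl member, -28.2 kcal/mol. Finally, the barrier in electronic energy above the separated molecules at B3LYP-D3(BJ)/def2-SVP in the gas phase for the methyl member, 22.0 kcal/mol, is lower than that for the cyclopropyl member, 24.4 kcal/mol.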